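`C[N+:7]([C-:1](c1ccc(C(F)(F)F)cc1)[CH:8]=[CH2:3])=[CH2:4]>>C[N:7]1[C:1](c2ccc(C(F)(F)F)cc2)=[CH:8][CH2:3][CH2:4]1`

`C[Si](C)(C)[C-:1]([CH:8]=[CH2:3])[N+:7](C)=[CH2:4]>>C[Si](C)(C)[C:1]1=[CH:8][CH2:3][CH2:4][N:7]1C`

Each of the two reactions drawn here, read from left to right, is a 1,5-electrocyclisation of a C-vinyl azomethine ylide.

One group is swapped between the two reactants, the one on C1: the 4-(trifluoromethyl)phenyl member has a benzene ring there, with a trifluoromethyl group para to C1, and the trimethylsilyl member has a silicon atom carrying three methyl groups. The rest of the drawing is identical. Each reactant is an open chain of five atoms, running C4, N7, C1, C8, C3. N7 carries a methyl group and the formal plus charge, and is double-bonded to the methylene carbon C4. C1 carries the formal minus charge and is single-bonded to N7 and C8. C8 is double-bonded to the terminal methylene carbon C3.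

In both reactions the two ends of the chain meet: C4-C3 forms, and no bond breaks. N7-C4 drops to a single bond, C8-C3 drops to a single bond, and C1-C8 rises to a double bond. The formal charges are gone from the drawn products.

C1 is neither end of the new bond. It stands one atom away from each end, with C8 between it and C3, and N7 between it and C4. It is one end of C1-C8, though, so the changed group sits directly on an atom whose bond is redrawn.

Each product is a neutral five-membered ring with one nitrogen. Round the ring come N7, C1, C8, C3 and C4, with C3 and C4 as methylene carbons and the methyl group still on N7.

The level B3LYP-D3(BJ)/def2-SVP and the gas phase apply to every barrier here; for either member a barrier is the height above the reactant at its lowest located minimum; no lower barrier is named where the two lie within 1.0 kcal/mol; each structure is optimised at B3LYP-D3(BJ)/def2-SVP, and the harmonic frequencies are computed on it at the same level; the zero-point-corrected energy is the electronic energy plus the zero-point energy of the harmonic vibrations.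

In electronic energy the barrier is 10.8 kcal/mol for the 4-(trifluoromethyl)phenyl member and 9.2 kcal/mol for the trimethylsilyl member; between the two lies a gap of 1.6 kcal/mol, the trimethylsilyl member being the lower.

The 4-(trifluoromethyl)phenyl member comes to a barrier of 10.6 kcal/mol in the zero-point-corrected energy, the trimethylsilyl member to one of 8.4 kcal/mol; between the two lies a gap of 2.2 kcal/mol, the trimethylsilyl member being the lower.

Between electronic energy and the zero-point-corrected energy the two barriers move by -0.2 kcal/mol (the 4-(trifluoromethyl)phenyl member) and -0.8 kcal/mol (the trimethylsilyl member); the gap, the trimethylsilyl member's barrier less the 4-(trifluoromethyl)phenyl member's, goes from -1.6 kcal/mol to -2.2 kcal/mol: a move of 0.6 kcal/mol.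

For the 141 pairs counted in this class, which 99 reactions make up, 0.2 kcal/mol is the median size of a barrier's move and 0.1 kcal/mol that of a gap's; eight of ten gaps move by 0.3 kcal/mol or less; the order that is called in electronic energy, in 72 pairs, stands in the zero-point-corrected energy in 71, is turned round in none and is too close to call in 1; this pair is among those counted.

Where a further pair of the class comes in, carry the gap over from electronic energy to the zero-point-corrected energy unchanged and allow 0.3 kcal/mol, which covers eight cases of ten; against a gap's 0.1 kcal/mol, a barrier's own median move is 0.2 kcal/mol: twice as much or more; these numbers leave aside how near the harmonic treatment comes to the truth.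

Worked on this pair: a move of 0.6 kcal/mol, beyond the allowance of 0.3 kcal/mol; the trimethylsilyl member has the lower barrier in electronic energy and in the zero-point-corrected energy alike: the order holds.

How often such an estimate holds was counted on some computed cases of the class; for further cases it may hold less often.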